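`C[NH:1]/[CH:6]=[C:2](/N)[C:5]#N`

Notes to self, groups first: C6 bears one hydrogen and the methylamino nitrogen N1, and its double-bond partner C2 bears an amino group and the cyano group whose carbon is C5. The step as drawn: `C[NH:1]/[CH:6]=[C:2](/N)[C:5]#N>>C[NH:1][C:5]#N.N[C:2]#[CH:6]`. The bonds that change in this step: a carbon-nitrogen bond forms, a carbon-carbon bond breaks, a carbon-nitrogen bond breaks and a carbon-carbon double bond becomes a triple bond; the members of its class, steps that start from one molecule, drawn from a public data set and recomputed here, share this pattern. Of a structure only the changing bonds, and which of them have an atom in common, decide on membership; 10 non-hydrogen atoms is the largest member's size.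

The reactant is a single open-chain molecule, an alkene with a nitrogen substituent on each of its two carbons. Going by the stereo marks in the drawing, N1 stands on the same side of the C2-C6 double bond as the cyano group, and the amino group stands across from N1. N1 is a secondary amine nitrogen, bearing a methyl group and one hydrogen besides C6. C5 is a nitrile carbon, triple-bonded to its own nitrogen. N1-C5 is the new bond, while C2-C5 and N1-C6 break, so one molecule becomes two. At the saddle point the reacting atoms N1, C6, C2 and C5 form a ring of four atoms. One product is methylcyanamide, where N1 now bears the cyano group. The other is ethynamine: C2-C6 rises to a triple bond, and C2 bears the amino group beside it.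

On geometries from B3LYP-D3(BJ)/def2-SVP throughout: electronic energies in the gas phase, with barriers from the minimum at the reactant end of the path. At B3LYP-D3(BJ)/def2-SVP this step's barrier is 87.0 kcal/mol, at ωB97M-V/def2-TZVP 92.3 kcal/mol: a move by +5.3 kcal/mol. Eight of ten of the 56 steps of its class computed alike show a move between -3.4 kcal/mol and +5.5 kcal/mol, with a median of +0.5 kcal/mol: this step lies inside that span. A small median move, +0.5 kcal/mol: the allowance is what to mind; the barrier at ωB97M-V/def2-TZVP of a next step computed alike is estimated by its barrier at B3LYP-D3(BJ)/def2-SVP with the class's median added, give or take 5.0 kcal/mol: eight of ten or more of the counted steps lay inside. With nothing added this step's barriers at B3LYP-D3(BJ)/def2-SVP and at ωB97M-V/def2-TZVP lie 5.3 kcal/mol apart; the class's median added gives a sum of 87.5 kcal/mol, 4.8 kcal/mol away: within the allowance. This step is one of the 56 steps counted.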